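Which of the two orientations in the addition of `C#[N+][NH-]` to `C#CCC(=O)OCC` has the lower barrier, and how far have the new bonds come at each transition state?

Start with the molecules as drawn. In `[CH:2]#[N+:5][NH-:8]` the carbon end C2 bears one hydrogen, the nitrogen end N8 bears one hydrogen and a negative formal charge, and the central N5 bears a positive formal charge. In `CCOC(=O)C[C:9]#[CH:3]` the terminal alkyne carbon C3 bears one hydrogen, while the inner alkyne carbon C9 bears a methylene group that leads on to the ethyl ester. Neither end of the nitrile imine carries any other group.

The two ends of one molecule can meet the two alkyne carbons in two ways. On the substituted carbon at carbon path, `[CH:2]#[N+:5][NH-:8].CCOC(=O)C[C:9]#[CH:3]>>CCOC(=O)C[c:9]1[cH:2][n:5][nH:8][cH:3]1`, C2-C9 forms and N8-C3 forms. On the substituted carbon at nitrogen path, `[CH:2]#[N+:5][NH-:8].CCOC(=O)C[C:9]#[CH:3]>>CCOC(=O)C[c:9]1[nH:8][n:5][cH:2][cH:3]1`, C2-C3 forms and N8-C9 forms. Each drawn product holds a ring of five atoms with two neighbouring nitrogens. The products are `CCOC(=O)C[c:9]1[cH:2][n:5][nH:8][cH:3]1`, with the side chain on C9 between C2 and C3, and `CCOC(=O)C[c:9]1[cH:3][cH:2][n:5][nH:8]1`, with the side chain on C9 next to the hydrogen-bearing nitrogen N8.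

The forecaster reasoned that the filled frontier orbital of the dipole would have its largest lobe on C2. It reasoned that the empty orbital of the alkyne would have its largest lobe on C3, with the inductive pull of the side chain acting at C9. The forecaster argued that the main interaction would join C2 to C3 and leave N8 to bond with C9. The forecaster argued that the side chain would be placed at small cost beside N8, which would bend easily. The forecaster expected that the path forming C2-C3 and N8-C9 would have the lower barrier. The forecaster thought that the two transition states should not differ greatly, with a dipole free of substituents and a weakly activating arm on the alkyne.

Energies are given in electronic energy at ωB97M-V/def2-TZVP//B3LYP-D3(BJ)/def2-SVP in the gas phase and a barrier is counted from the separated molecules, unless something else is named. For the ranking of the two paths, the blind forecast that the substituted carbon at nitrogen path would have the lower barrier holds: the barrier in electronic energy above the separated molecules at ωB97M-V/def2-TZVP//B3LYP-D3(BJ)/def2-SVP in the gas phase on the substituted carbon at nitrogen path, 6.8 kcal/mol, is lower than that on the substituted carbon at carbon path, 8.2 kcal/mol. The blind forecast of 2.0 kcal/mol for the gap by which the substituted carbon at nitrogen path would lie below the other, both barriers taken in electronic energy above the separated molecules at ωB97M-V/def2-TZVP//B3LYP-D3(BJ)/def2-SVP in the gas phase, came out 0.6 kcal/mol too large, which counts as a hit.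

Now the transition states themselves. The bond orders are of Wiberg's kind, in the IAO basis, at B3LYP-D3(BJ)/def2-SVP. Take the two forming bonds of each path in turn. C2-C9 stands at 18% of its change in bond order at the transition state of the substituted carbon at carbon path, and N8-C3 stands at 17% of its change in bond order. C2-C9 and N8-C3 are about equally far along at the transition state of the substituted carbon at carbon path. On the substituted carbon at nitrogen path, the reacting atoms form a ring of five atoms at the saddle point. C2-C3 stands at 18% of its change in bond order at the transition state of the substituted carbon at nitrogen path, and N8-C9 stands at 16% of its change in bond order. C2-C3 and N8-C9 are about equally far along at the transition state of the substituted carbon at nitrogen path. As for the position along the path, the transition state is early in both paths.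

How wide is the gap between the two paths? In the calculation, the barrier in electronic energy above the separated molecules at ωB97M-V/def2-TZVP//B3LYP-D3(BJ)/def2-SVP in the gas phase of the substituted carbon at nitrogen path lies 1.4 kcal/mol below that of the substituted carbon at carbon path. As the answer to the question, the substituted carbon at nitrogen path is favoured over the substituted carbon at carbon path, of the paths computed.

What separates the two transition states? The two paths are about the same in the mean share of their change in bond order that the two forming bonds have made and the synchronicity, all at the transition state. A second pair of barriers comes from the geometry optimisation itself: the barrier in electronic energy above the separated molecules at B3LYP-D3(BJ)/def2-SVP in the gas phase on the substituted carbon at carbon path, 5.2 kcal/mol, is higher than that on the substituted carbon at nitrogen path, 2.6 kcal/mol. For the reaction as a whole, the reaction energy in electronic energy between the separate, relaxed molecules of the two sides at ωB97M-V/def2-TZVP//B3LYP-D3(BJ)/def2-SVP in the gas phase on the substituted carbon at carbon path, -112.2 kcal/mol, is higher than that on the substituted carbon at nitrogen path, -114.9 kcal/mol.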